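How high is the barrier for `C[C@:8]12[CH:4]=[CH:1][C@H:10]([O:2][C:3]1=O)[C:9](c1cccs1)=[CH:5]2>>C[c:8]1[cH:4][cH:1][cH:10][c:9](-c2cccs2)[cH:5]1.O=[C:3]=[O:2]`, and what does its transition state look like?

On seeing these structures, the forecaster thought that the bridge would leave as carbon dioxide and that the remaining carbocycle would become a benzene ring. As drawn, from left to right, this step is a retro-Diels-Alder loss of carbon dioxide from the bicyclic adduct of a 2-pyrone and an alkyne.

Let us read the reactant slowly, because everything hangs on its connections. C8 carries the methyl group and is bonded to C4, C5 and C3. C10 carries one hydrogen and is bonded to C1, C9 and O2. The thiophene ring stands on C9. C3 is a carbonyl carbon joined to O2, so O2 and C3 form a two-atom bridge between C10 and C8. Beneath that bridge lies a six-membered ring of C8, C4, C1, C10, C9 and C5, drawn with double bonds at C4-C1 and C5-C9. Two bonds break, C8-C3 and C10-O2, and no bond forms between the two products.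

Now follow the forecast, as you might yourself with only a pencil. The forecaster reasoned that so large a driving force should place the transition state early, on the reactant side of the path. The forecaster reasoned that C10-O2 would be the weaker and more polar bridge bond and that it would stretch further at the saddle point. C8-C3, at the quaternary carbon, was expected to trail it slightly. The barrier was expected to lie well below that of an ordinary hydrocarbon case, given the new benzene ring and the release of so stable a gas. The thiophene ring and the methyl group should help further by conjugating with the forming ring.

Let us turn to the calculation. The saddle point has a single imaginary frequency of 611i cm-1, and the path has a single stage.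

Start with the carbon-carbon bond of the bridge. The optimised structures have C8-C3 at 1.56 Å at the reactant end of the path and C8-C3 at 1.79 Å at the transition state. The forecast of 2.05 Å for C8-C3 came out 0.26 Å too long.

The carbon-oxygen bond comes next. Here the structures have C10-O2 at 1.46 Å at the reactant end of the path and C10-O2 at 1.90 Å at the transition state. The forecast of 2.15 Å for C10-O2 came out 0.25 Å too long.

In the motion across the saddle point, C8-C3 makes up 48% of the stretching of the two breaking bonds in the imaginary mode, and C10-O2 makes up 52% of the stretching of the two breaking bonds in the imaginary mode.

One word on the measure we use next: the bond orders are of Wiberg's kind, in the IAO basis and the charges are IAO charges, at B3LYP-D3(BJ)/def2-SVP. The bond order of C10-O2 at the transition state, 0.47, is smaller than that of C8-C3, 0.61. The drawn double bonds of the ring carry a bond order of 1.71 for C4-C1 at the transition state and a bond order of 1.61 for C5-C9. Inside the departing bridge, the calculation shows a bond order of 1.41 for O2-C3.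

How far have the two breaking bonds come? C8-C3 has made 31% of its change in bond order, and C10-O2 has made 48% of its change in bond order. The two breaking bonds have made 40% of their change in bond order on average, with a synchronicity of 0.79 at the transition state. The blind forecast that the transition state would be early holds: the saddle point is early.

That leaves the energies, and for these, the level is ωB97M-V/def2-TZVP//B3LYP-D3(BJ)/def2-SVP in the gas phase and the energies are given in electronic energy, unless something else is named; a barrier is counted from the reactant at its lowest located minimum. The whole step comes to a -42.2 kcal/mol reaction energy in electronic energy between the separate, relaxed molecules of the two sides at ωB97M-V/def2-TZVP//B3LYP-D3(BJ)/def2-SVP in the gas phase. You may also ask about a surrounding medium: going from the gas phase to the SMD (solvation model based on density) continuum model of acetonitrile at B3LYP-D3(BJ)/def2-SVP, in electronic energy, moves the barrier, counted from the reactant at its lowest located minimum, by 0.6 kcal/mol, which counts as about the same. For the barrier itself, on the geometries optimised at B3LYP-D3(BJ)/def2-SVP, the saddle point's and those of the minima on both sides, the barrier in electronic energy above the reactant at its lowest located minimum in the gas phase comes to 15.6 kcal/mol at B3LYP-D3(BJ)/def2-SVP, 21.5 kcal/mol at M06-2X/6-31G(d), 19.2 kcal/mol at PBE0-D3(BJ)/def2-SVP, 18.1 kcal/mol at PBE0-D3(BJ)/def2-TZVP and 20.4 kcal/mol at ωB97M-V/def2-TZVP. The blind forecast of 24.0 kcal/mol for the barrier in electronic energy above the reactant at its lowest located minimum at ωB97M-V/def2-TZVP//B3LYP-D3(BJ)/def2-SVP in the gas phase came out 3.6 kcal/mol too high.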